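In `NC1CN(c2c(F)cc3c(=O)c(C(=O)O)cn(C4CC4)c3[c:1]2[I:3])C1.[Cu:4]<-1([N:2]2C(=O)CCC2)<-[n]2c(cccc2)-c2[n]1cccc2>>[Cu:4]<-1([N:2]2C(CCC2)=O)(<-[n]2c(cccc2)-c2[n]1cccc2)([c:1]1c(c(F)cc2c(c(C(O)=O)cn(C3CC3)c12)=O)N1CC(N)C1)[I:3]`, the change centres on C1, the aryl carbon that carries I3. As drawn, Cu4-C1 and Cu4-I3 form, and C1-I3 breaks. C1 stands between the carbon bearing the aminoazetidine and the ring-fusion carbon bonded to the nitrogen with the cyclopropyl group, and the fused ring holds a ketone and a carboxylic acid. The step is the cleavage of an aryl-halogen bond at a neutral copper complex, an oxidative addition. At the start Cu4 holds bipyridine and a deprotonated pyrrolidinone. The neural network potential OrbMol v2 gave the energies and coordinates. The pyrrolidinone reaches Cu4 through its ring nitrogen N2, and both bipyridine nitrogens lend electrons to the metal.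

The forecaster was given the drawing, the kind of step, the method and a note on the starting form, and no number. The forecaster judged that the bipyridine and the anionic nitrogen N2 made the copper fairly electron-rich, able to push charge into the antibonding orbital of C1-I3. It also reasoned that bipyridine was only a modest donor and that copper resisted giving up its filled shell, and it expected a costly, uphill insertion. It held that the ring ketone, the acid and the fluorine helped somewhat by draining the aryl ring, while the azetidine and the ring bearing the cyclopropyl-substituted nitrogen crowded C1 and hindered the approach of Cu4. It reasoned that the starting contact complex gained from stacking and from hydrogen bonding to the amide oxygen, and that losing part of this on the way up raised both energies a little. It expected a fairly late saddle for an uphill step, with Cu4-C1 nearly formed and the iodine bridging as it moved onto the metal, and it pictured a crowded product.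

The two molecules form a single complex at the start. At the start the aryl halide lies beside the complex and is not bound to Cu4, so the barrier holds its whole approach. The calculation then follows the aryl iodide onto Cu4. OrbMol v2 aims to copy ωB97M-V/def2-TZVPD, and a small network taught at this level on like steps corrected its electronic energies. The complex was treated as a singlet throughout. Counting starts at the starting form, in gas-phase electronic energy. The step climbs over a barrier that comes to 25.6 kcal/mol. Just one starting conformer and arrangement of the partners was followed. The end lies 23.7 kcal/mol above the start. One barrier of the step, forward or back, is near the method's error. Set against these energies, the forecast of 30.0 kcal/mol for the barrier proved 4.4 kcal/mol too high. In the same comparison, the guess for end minus start, 16.0 kcal/mol, lay 7.7 kcal/mol too low.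

The geometry of the path completes the account. Cu4-C1 moves from 2.09 Å at the top to 1.94 Å at the finish, and the forecast of 2.02 Å for Cu4-C1 at the saddle point came out 0.07 Å too short. Cu4-I3 goes from 2.54 Å at the top to 2.47 Å at the finish. Cu4-N2 is 1.99 Å at the top and 1.96 Å at the finish. At the top the angle C1-Cu4-I3 is 63°, at the finish 83°. The angle N2-Cu4-C1 moves from 107° at the top to 94° at the finish. C1-I3 passes from 2.10 Å through 2.45 Å at the top to 2.96 Å, and the guess of 2.40 Å for C1-I3 at the saddle point came out 0.05 Å too short. One nitrogen of the chelating ligand is held only loosely by copper once this step has ended.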